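The reactant is an allylic sulfoxide: a butenyl chain with a methyl-capped double bond, joined through its methylene carbon to a sulfur atom that also bears a methyl group and an oxygen atom. The product is an ester of sulfur, with oxygen bridging sulfur and carbon beside a terminal vinyl group.

`C/[CH:7]=[CH:9]/[CH2:3][S@@:2](C)=[O:4]>>C[C@@H:7]([CH:9]=[CH2:3])[O:4][S:2]C`

One bond forms, C7-O4, and one bond breaks, C3-S2. The reacting atoms form a ring of five atoms at the transition state.

Reactant end of the path, transition state, product end: in that order, the Wiberg orders (IAO basis, at B3LYP-D3(BJ)/def2-SVP) of the bonds that change: C7-O4 0.03, 0.34, 0.92; C3-S2 0.80, 0.35, 0.00; C9-C3 1.07, 1.48, 1.97; C7-C9 1.86, 1.43, 1.01; S2-O4 1.21, 1.16, 0.90.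

C3-S2 ties the methylene carbon of the chain to sulfur, and C7-O4 joins the sulfoxide oxygen to the alkene carbon that carries the methyl group. In the calculation, at the transition state C3-S2, which breaks, has gone through 56% of its change in bond order, the most among the bonds that form or break, and C7-O4, which forms, through 34%, the least.

The IAO charges on the labelled atoms, at B3LYP-D3(BJ)/def2-SVP, in e, again at the reactant end of the path, the transition state and the product end: C7 -0.10, 0.00, 0.11; C9 -0.18, -0.19, -0.14; C3 -0.38, -0.28, -0.28; S2 1.02, 0.66, 0.33; O4 -0.87, -0.71, -0.51.

S2 is the sulfur atom of the sulfoxide group, with a methyl group, the allylic methylene carbon and the oxygen atom as its neighbours. The computed charges show that on the way to the transition state S2 has become more negative by 0.36 e: the largest such shift among the labelled atoms.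

O4 is the oxygen atom of the sulfoxide group, bonded in the reactant to sulfur alone and in the product to sulfur and carbon. For this atom, the largest shift toward positive charge among the labelled atoms on the way to the transition state is O4's: 0.16 e.

About half of the shift in charge on the labelled atoms is done by the transition state.

Reactant end of the path, transition state, product end: in that order, the sum of the Wiberg orders of the changing bonds that end at one atom: S2 (C3-S2 and S2-O4): 2.01, 1.51, 0.90, the transition state's neither the lowest nor the highest of the three by as much as 0.10; O4 (C7-O4 and S2-O4): 1.24, 1.50, 1.82, the transition state's neither the lowest nor the highest of the three by as much as 0.10.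

For the passage of the allyl chain from sulfur to oxygen the calculation gives a barrier of 23.8 kcal/mol in electronic energy above the reactant at its lowest located minimum at ωB97M-V/def2-TZVP//B3LYP-D3(BJ)/def2-SVP in the gas phase.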